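The forecaster could see only the structures and the bonds that change; it could see no number of the calculation. The step as drawn is `O=C(Nc1ccccc1O)[C@H]1c2ccccc2CC[N@@+:8]1([CH2:2][CH:7]=[CH2:3])[O-:4]>>c1(O)c(cccc1)NC(=O)[C@H]1c2c(cccc2)CC[N:8]1[O:4][CH2:3][CH:7]=[CH2:2]`. In kind, the step is a [2,3]-sigmatropic shift of an N-allyl amine oxide.

In the reactant N8 carries a formal positive charge and O4 a formal negative charge, and the allyl chain is attached to N8 through C2. Between the two drawings C2-N8 breaks and C3-O4 forms, while C7-C2 rises to a double bond and C3-C7 falls to a single bond. In the product O4 is bonded to both N8 and C3, and C2 is a methylene end. The ring that holds N8 is intact on both sides. Its carbon next to N8 bears the amide group, whose aryl ring carries a hydroxyl group.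

The forecaster reasoned that a poorly stabilised oxide would normally react readily. It thought that the amide hydrogen and possibly the phenol hydroxyl would bind to O4 in the reactant and reduce its nucleophilicity. It argued that part of this contact would persist at the saddle point. The charge on oxygen should fall there, and the reactant should therefore gain more from the contact than the transition state. The forecaster concluded that the barrier would sit above that normal case. For the geometry, the forecaster reasoned that the cationic nitrogen would be a good leaving centre. It expected a clear stretch of C2-N8 at the transition state. It expected C3-O4 to be long there, at an early transition state.

The origin of both geometries and energies is OrbMol v2 (a neural network potential). Barriers count from the reactant-side minimum, in gas-phase electronic energy, unless said otherwise.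

The calculation arrives at a 26.4 kcal/mol barrier. The blind guess of 20.0 kcal/mol for the barrier was 6.4 kcal/mol too low. The step itself comes with a reaction energy of -4.1 kcal/mol, between the path's two minima. The path started from a single starting conformer.

Now the structure of the saddle point. Wiberg bond orders come from GFN2-xTB. Of the two bonds drawn as made or broken, the saddle point has C3-O4 with a bond order of 0.41 at the saddle point and C2-N8 with a bond order of 0.32. Within the allyl chain, the same structure has C7-C2 with a bond order of 1.51 and C3-C7 with a bond order of 1.42.

The distances complete this picture. For the carbon-oxygen bond, the optimised structures have C3-O4 at 1.43 Å at the end of the path and C3-O4 measuring 1.96 Å at the saddle point. The guess of 2.05 Å for C3-O4 turned out 0.09 Å too long. On the side of the carbon-nitrogen bond, the computed structures have C2-N8 at 1.51 Å at the reactant end and C2-N8 measuring 2.07 Å at the saddle point. The guess of 1.95 Å for C2-N8 came out 0.12 Å too short. Both the bond orders and the distances put the saddle point later than the forecaster expected. The potential aims to copy ωB97M-V in def2-TZVPD. The energy of the saddle point was lowered by three tenths of a kcal/mol, a correction fitted to DFT on similar steps.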